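When someone quotes "the barrier" for a step like this one, with boron moving around a ring, which number do they mean?

Let us begin with the drawing itself: `C[B:5](C)[C@H:9]1[CH:4]=[CH:8][CH:2]=[C:7]1c1cccc(F)c1>>C[B:5](C)[C@@:7]1(c2cccc(F)c2)[CH:9]=[CH:4][CH:8]=[CH:2]1`. On the left, the boron atom B5 carries two methyl groups and sits on C9, a ring carbon that also bears a hydrogen. Beside C9 stands C7, which bears the fluorophenyl ring and no hydrogen. On the right, C7 bears both the boron atom and the fluorophenyl ring, and C9 keeps its hydrogen. The ring itself has five carbons on both sides. The bond B5-C7 forms and the bond B5-C9 breaks. Inside the ring, C9-C4 rises to a double bond, C2-C8 rises to a double bond, C7-C2 drops to a single bond and C8-C4 drops to a single bond.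

The step drawn here, read from left to right, is a [1,5]-sigmatropic shift of a boryl group around a cyclopentadiene ring.

So what is open? How high does the saddle point between the two minima stand? From which zero, and in which kind of energy, is that height counted? How does the height respond when the geometries stay and the method of computing the energy changes? What does a solvent continuum do to it? And where does the step end, relative to its start?

One saddle point can be quoted as several numbers, all correct, so each number has to come with its own conventions. Ours are these: what follows is electronic energy at ωB97M-V/def2-TZVP on geometries from B3LYP-D3(BJ)/def2-SVP in the gas phase wherever nothing else is named, with each barrier counted from the reactant at its lowest located minimum. For B5 passing from C9 to C7, the calculation finds a 7.4 kcal/mol barrier in electronic energy above the reactant at its lowest located minimum at ωB97M-V/def2-TZVP//B3LYP-D3(BJ)/def2-SVP in the gas phase.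

Now keep the three structures exactly as they are, the saddle point and the two minima, and recompute only the energy. On the geometries optimised at B3LYP-D3(BJ)/def2-SVP, the saddle point's and those of the minima on both sides, the barrier in electronic energy above the reactant at its lowest located minimum in the gas phase comes to 9.7 kcal/mol at B3LYP-D3(BJ)/def2-SVP, 9.6 kcal/mol at B3LYP-D3(BJ)/6-31G(d), 10.3 kcal/mol at B3LYP-D3(BJ)/def2-TZVP, 7.3 kcal/mol at PBE0-D3(BJ)/def2-TZVP and 7.4 kcal/mol at ωB97M-V/def2-TZVP. Each of these can be set beside the value at the level of the geometries. For one change of basis set, in electronic energy in the gas phase, the change from B3LYP-D3(BJ)/def2-SVP to B3LYP-D3(BJ)/6-31G(d)//B3LYP-D3(BJ)/def2-SVP moves the barrier, counted from the reactant at its lowest located minimum, by 0.1 kcal/mol, which counts as about the same. For a second change of basis set, in electronic energy in the gas phase, the change from B3LYP-D3(BJ)/def2-SVP to B3LYP-D3(BJ)/def2-TZVP//B3LYP-D3(BJ)/def2-SVP moves the barrier, counted from the reactant at its lowest located minimum, by 0.6 kcal/mol, which counts as about the same. With the functional changed as well, in electronic energy in the gas phase, the change from B3LYP-D3(BJ)/def2-SVP to PBE0-D3(BJ)/def2-TZVP//B3LYP-D3(BJ)/def2-SVP lowers the barrier, counted from the reactant at its lowest located minimum, by 2.4 kcal/mol.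

Last comes the medium, with four continuum treatments. Going from the gas phase to a conductor-like polarizable continuum model of acetonitrile at B3LYP-D3(BJ)/def2-SVP, in electronic energy, moves the barrier, counted from the reactant at its lowest located minimum, by 0.2 kcal/mol, which counts as about the same, and going from the gas phase to the SMD (solvation model based on density) continuum model of acetonitrile at B3LYP-D3(BJ)/def2-SVP, in electronic energy, moves the barrier, counted from the reactant at its lowest located minimum, by 0.5 kcal/mol, which counts as about the same. Two further treatments complete the set: going from the gas phase to a conductor-like polarizable continuum model of toluene at B3LYP-D3(BJ)/def2-SVP, in electronic energy, moves the barrier, counted from the reactant at its lowest located minimum, by 0.1 kcal/mol, which counts as about the same, and going from the gas phase to the SMD (solvation model based on density) continuum model of toluene at B3LYP-D3(BJ)/def2-SVP, in electronic energy, moves the barrier, counted from the reactant at its lowest located minimum, by 0.3 kcal/mol, which counts as about the same.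

Where, then, does the step lead? The step has a reaction energy in electronic energy between the minima at the two ends of the path at B3LYP-D3(BJ)/def2-SVP in the gas phase that comes to 8.0 kcal/mol. It has a reaction energy in electronic energy between the minima at the two ends of the path at ωB97M-V/def2-TZVP//B3LYP-D3(BJ)/def2-SVP in the gas phase that comes to 5.8 kcal/mol.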